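`CC[C:5]#[N+:1][CH2-:4].C[C:9]1=[CH:2]C1>>CC[C:5]1=[N:1][CH2:4][C@@:9]2(C)C[C@@H:2]12`

`[CH:5]#[N+:1][CH2-:4].C[C:9]1=[CH:2]C1>>C[C@@:9]12C[C@@H:2]1[CH:5]=[N:1][CH2:4]2`

The pair shown is made of two reactions of a single class: each time, from left to right as drawn, a 1,3-dipolar cycloaddition of a nitrile ylide to an alkene.

Same in both members: on the left, two separate molecules. One is the alkene, a three-membered carbon ring carrying a methyl group. Its double bond is C2-C9, and the methyl sits on C9. The other is the nitrile ylide, a chain of C5, N1 and C4, with a triple bond from C5 to N1, a formal plus on N1 and a formal minus on the methylene end, C4. On the right, one neutral molecule: a five-membered ring with one nitrogen, fused to the three-membered ring. Two bonds form, C5-C2 and C4-C9. C2-C9 drops to a single bond, and the triple bond at N1 is drawn double, to C5. The changed group: ethyl on C5 in the ethyl member, hydrogen on C5 in the hydrogen member. Left and right, it sits directly on C5, an atom with a new bond on the right.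

One definition serves both members: right-hand side less left-hand side, taken between the separate, relaxed molecules of the two sides; lower means further towards the negative; at 1.0 kcal/mol or less apart, two reaction energies are too close to call; the four numbers rest on the structures optimised in the gas phase; neither the kind of energy nor the level changes: each number is an electronic reaction energy at B3LYP-D3(BJ)/def2-SVP. In the gas phase the reaction energy of the ethyl member is -95.9 kcal/mol and that of the hydrogen member -94.1 kcal/mol; the two differ by 1.8 kcal/mol, with the ethyl member the lower. Taken in a conductor-like polarizable continuum model of toluene, the reaction energy is -95.6 kcal/mol in the ethyl member's case and -93.9 kcal/mol in the hydrogen member's: a difference of 1.7 kcal/mol, and the ethyl member lies lower. The difference, the hydrogen member's reaction energy less the ethyl member's, is itself a reaction energy: that of a formal exchange, the hydrogen member's reaction run forwards and the ethyl member's run backwards. The step from the gas phase to the conductor-like model of toluene changes the reaction energy of the ethyl member by +0.3 kcal/mol and that of the hydrogen member by +0.2 kcal/mol; the difference was +1.8 kcal/mol and becomes +1.7 kcal/mol: a change of 0.1 kcal/mol. Within the class (328 counted pairs from 315 reactions), a pair's difference changes by a median of 0.2 kcal/mol, against 0.3 kcal/mol for a reaction energy alone, both as sizes; in eight pairs out of ten the change is 0.3 kcal/mol or less; for the 225 pairs that can be ranked in the gas phase, the ranking in the conductor-like model of toluene is the same in 220, reversed in none and too close to call in 5; this pair was itself counted for the class. In the case of one more pair from this class, estimate the difference in the conductor-like model of toluene by the one in the gas phase; eight times out of ten the two lie within 0.3 kcal/mol; the ranking is kept in 220 of 225 ranked pairs; one reaction energy alone shifts by 0.3 kcal/mol in the median, more than the 0.2 kcal/mol of a difference but short of double; whether the continuum model is right in itself, these counts do not say. In this pair the difference changes by 0.1 kcal/mol, within the rule's 0.3 kcal/mol; the ethyl member stays the lower member, in the gas phase and in the conductor-like model of toluene.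

How often such an estimate holds was counted on some computed cases of the class; for further cases it may hold less often.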